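The forecaster thought first of a single ring closure when it saw the two molecules. Partner A is `[CH2:7]=[N+:2]=[N-:6]`, which bears N2, N6 and C7, and partner B is `[CH2:1]=[C:8](COC)C(=O)OC`, which bears C1 and C8. As drawn, C7-C8 forms and N6-C1 forms, and the product `COC[C:8]1(C(=O)OC)[CH2:7][N:2]=[N:6][CH2:1]1` holds a ring of five atoms that contains a nitrogen-nitrogen double bond. C8 carries the ester group and the methoxymethyl group. C1 is a plain methylene end.

How high would the barrier be? The forecaster reasoned that the ester group would leave C1 as the carbon of the alkene poorer in electrons. It thought that C7 would be the nucleophilic end of its molecule. The forecaster judged that joining C7 to C8 and the nitrogen end to C1 would be the less natural pairing. It also expected the two groups on C8 to have to be pushed back as C7 comes in. The forecaster concluded that the barrier should lie above what the same addition to a plain acrylate would need.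

How long would the two partial bonds be? The forecaster argued that a poorer pairing of orbitals should make the two bonds less unequal. It expected the carbon-carbon bond to run slightly ahead, and it expected the groups on C8 to keep that bond back. The forecaster inferred that the two lengths should end up close to each other, with the carbon-carbon distance the shorter.

Where along the path would the saddle point lie? The forecaster reasoned that the closure should release energy, since two sigma bonds would replace two pi bonds. It concluded that the transition state should come early, with long partial bonds.

Now the calculation, geometry first. At the saddle point the reacting atoms form a ring of five atoms, with the ester carbonyl group s-trans to the reacting C1-C8 double bond. The optimised structure has C7-C8 at 2.28 Å at the transition state. The forecast of 2.30 Å for C7-C8 is 0.02 Å longer than the calculated value and counts as a hit. For scale, the finished ring shows C7-C8 at 1.55 Å at the product end of the path.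

The other new bond joins nitrogen to the methylene end. The same structure shows N6-C1 at 2.16 Å at the transition state. On this distance, the forecast of 2.40 Å for N6-C1 is 0.24 Å longer than the calculated value. The guess that the carbon-carbon distance would be the shorter does not hold. The ring in its final form has N6-C1 at 1.48 Å at the product end of the path.

What does the climb cost? A word on conventions: barriers are counted from the separated molecules; unless something else is named they are given in electronic energy, in the gas phase, at ωB97M-V/def2-TZVP//B3LYP-D3(BJ)/def2-SVP. At the level of the geometry the cost can be split between the two molecules and their contact: the 19.5 kcal/mol of electronic energy to distort partner A, the 8.7 kcal/mol of electronic energy to distort partner B and the electronic interaction energy of -17.8 kcal/mol between them add up to the barrier of 10.4 kcal/mol in electronic energy above the separated molecules at B3LYP-D3(BJ)/def2-SVP in the gas phase. The refined energy yields a barrier in electronic energy above the separated molecules at ωB97M-V/def2-TZVP//B3LYP-D3(BJ)/def2-SVP in the gas phase that comes to 13.9 kcal/mol. The blind forecast of 17.5 kcal/mol for the barrier in electronic energy above the separated molecules at ωB97M-V/def2-TZVP//B3LYP-D3(BJ)/def2-SVP in the gas phase lies 3.6 kcal/mol over the calculated value. Beyond the saddle point, the ring closure ends with a reaction energy in electronic energy between the separate, relaxed molecules of the two sides at ωB97M-V/def2-TZVP//B3LYP-D3(BJ)/def2-SVP in the gas phase that comes to -38.3 kcal/mol.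

How does charge move between the two molecules? Here the charges are IAO charges and the bond orders are of Wiberg's kind, in the IAO basis, at B3LYP-D3(BJ)/def2-SVP. By that count, partner A has given up 0.12 e of charge at the transition state. Among the frontier orbitals, the gap from the HOMO of partner B to the LUMO of partner A at B3LYP-D3(BJ)/def2-SVP, 5.5 eV, is larger than the gap from the HOMO of partner A to the LUMO of partner B at B3LYP-D3(BJ)/def2-SVP, 4.6 eV.

How much of each new bond exists at the saddle point? In the calculation, C7-C8 has made 32% of its change in bond order at the transition state, and N6-C1 has made 36% of its change in bond order. Over the whole path, along the path N6-C1 and C7-C8 change together. As to the place of the saddle point, the blind forecast that the transition state would be early holds: the saddle point is early.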